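Which groups sit on the reacting atoms in `Brc1ccc(-[c:3]2[n:2][n:4][cH:10][n:9][n:7]2)cc1.C[C:1]#[CH:11]>>C[C:1]1=[CH:11][C@:3]2(c3ccc(Br)cc3)[N:2]=[N:4][C@H:10]1[N:9]=[N:7]2`? The ring carbon C3 carries the bromophenyl group and C10 a hydrogen. In the alkyne, C1 carries the methyl group and C11 a hydrogen. Nitrogen pairs link the two ring carbons: N2 and N4 on one side, N7 and N9 on the other.

The step drawn here, read from left to right, is a Diels-Alder reaction of an azine with an alkyne.

Which bonds change? C3-C11 and C10-C1 are the new bonds, and C11-C1 ends as a double bond. N2-N4 and N7-N9 gain double-bond character.

What should the structures lead one to think about the energies? The forecaster reasoned that the nitrogen-rich ring would pull electrons from the alkyne. It reasoned that the methyl group should make the alkyne a somewhat better donor. The forecaster judged that an alkyne would be a sluggish partner because the triple bond would have to bend. For the energy of the step, the forecaster reasoned that two strong sigma bonds would be gained at the cost of the ring's pi system and one pi bond. It expected the adduct to lie clearly below the starting molecules.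

How high is the saddle point? For this question, unless something else is named, barriers are counted from the separated molecules and given in electronic energy, in the gas phase, at ωB97M-V/def2-TZVP//B3LYP-D3(BJ)/def2-SVP. The calculation arrives at a barrier that comes to 17.4 kcal/mol above the separated molecules, in electronic energy at ωB97M-V/def2-TZVP//B3LYP-D3(BJ)/def2-SVP in the gas phase. As to the height, the blind forecast of 25.0 kcal/mol for the barrier in electronic energy above the separated molecules at ωB97M-V/def2-TZVP//B3LYP-D3(BJ)/def2-SVP in the gas phase lies 7.6 kcal/mol over the calculated value.

What happens to that figure as the kind of energy changes? Adding the zero-point term yields a barrier that comes to 18.5 kcal/mol above the separated molecules, in electronic energy with zero-point energy at ωB97M-V/def2-TZVP//B3LYP-D3(BJ)/def2-SVP in the gas phase. Enthalpy comes with a barrier that comes to 17.7 kcal/mol above the separated molecules, in enthalpy at ωB97M-V/def2-TZVP//B3LYP-D3(BJ)/def2-SVP in the gas phase. The harmonic treatment of free energy brings a barrier that comes to 30.0 kcal/mol above the separated molecules, in free energy (harmonic, 1 atm) at ωB97M-V/def2-TZVP//B3LYP-D3(BJ)/def2-SVP in the gas phase. Treating the low modes after Grimme brings a barrier that comes to 30.4 kcal/mol above the separated molecules, in free energy (low modes after Grimme, 1 atm) at ωB97M-V/def2-TZVP//B3LYP-D3(BJ)/def2-SVP in the gas phase.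

The standard state of a free energy for dissolved species refers every species to a concentration of a mole per litre. The harmonic treatment on that footing has a barrier that comes to 28.1 kcal/mol above the separated molecules, in free energy (harmonic, 1 M) at ωB97M-V/def2-TZVP//B3LYP-D3(BJ)/def2-SVP in the gas phase. The Grimme treatment on that footing has a barrier that comes to 28.6 kcal/mol above the separated molecules, in free energy (low modes after Grimme, 1 M) at ωB97M-V/def2-TZVP//B3LYP-D3(BJ)/def2-SVP in the gas phase.

From where is the climb counted? Counted from the complex of the two partners the barrier in electronic energy at B3LYP-D3(BJ)/def2-SVP in the gas phase is 6.7 kcal/mol higher than counted from the separated molecules. Keep basis-set superposition in mind: with a double-zeta basis, partners that sit close use each other's basis functions, so the complex and the saddle point both come out a few kcal/mol too low relative to the separated molecules. At the level of the single-point energies, the calculation has a barrier that comes to 22.6 kcal/mol above the complex of the two partners, in electronic energy at ωB97M-V/def2-TZVP//B3LYP-D3(BJ)/def2-SVP in the gas phase. The free energy with Grimme's low modes comes to a barrier that comes to 25.3 kcal/mol above the complex of the two partners, in free energy (low modes after Grimme, 1 atm) at ωB97M-V/def2-TZVP//B3LYP-D3(BJ)/def2-SVP in the gas phase.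

Where does the step lead? The two sides differ by a reaction energy that comes to -36.3 kcal/mol between the separate, relaxed molecules of the two sides, in electronic energy at ωB97M-V/def2-TZVP//B3LYP-D3(BJ)/def2-SVP in the gas phase. The blind forecast of -22.0 kcal/mol for the reaction energy in electronic energy between the separate, relaxed molecules of the two sides at ωB97M-V/def2-TZVP//B3LYP-D3(BJ)/def2-SVP in the gas phase lies 14.3 kcal/mol over the calculated value. The path has a reaction energy that comes to -31.1 kcal/mol between the minima at the two ends of the path, in electronic energy at ωB97M-V/def2-TZVP//B3LYP-D3(BJ)/def2-SVP in the gas phase. The same path also carries a reaction energy that comes to -27.7 kcal/mol between the minima at the two ends of the path, in electronic energy at B3LYP-D3(BJ)/def2-SVP in the gas phase.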